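`C/C(c1ccncc1)=[C:2]1\[CH2:5][C:7](=O)[O:3]1`

The reactant is built on a four-membered lactone ring that carries an exocyclic double bond. At C2 that double bond leads to a carbon bearing a methyl group and a pyridine ring. C2 is also joined to the ring oxygen O3 and to the methylene carbon C5. C5 is joined in turn to C7, the carbonyl carbon of the lactone, and C7 closes the ring through O3. The step as drawn is `C/C(c1ccncc1)=[C:2]1\[CH2:5][C:7](=O)[O:3]1>>CC(c1ccncc1)=[C:2]=[O:3].O=[C:7]=[CH2:5]`. The step drawn here, read from left to right, is a [2+2] cycloreversion of a 4-alkylidene beta-lactone to two ketenes. Comparing the two sides, C5-C2 breaks and C7-O3 breaks, which opens the ring into two fragments. C2 and O3 end up in the substituted ketene `CC(=[C:2]=[O:3])c1ccncc1`, while C5 and C7 end up in the ketene `[CH2:5]=[C:7]=O`. In the drawing, C5-C7 rises to a double bond, and O3-C2 rises to a double bond.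

How high does the saddle point between these structures lie? From which starting point is that height counted, and how does the number respond to a change in the level of theory on the same geometries? In what follows, the level is ωB97M-V/def2-TZVP//B3LYP-D3(BJ)/def2-SVP in the gas phase and the energies are given in electronic energy, unless something else is named; a barrier is counted from the reactant at its lowest located minimum. The calculation arrives at a 48.8 kcal/mol barrier in electronic energy above the reactant at its lowest located minimum at ωB97M-V/def2-TZVP//B3LYP-D3(BJ)/def2-SVP in the gas phase.

The reactant here is one molecule, and the path has a minimum at its reactant end, which is a starting point of its own. The count from there comes to a 48.8 kcal/mol barrier in electronic energy above the minimum at the reactant end of the path at ωB97M-V/def2-TZVP//B3LYP-D3(BJ)/def2-SVP in the gas phase.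

What do other levels give for the same saddle point? Side by side, the barrier in electronic energy above the reactant at its lowest located minimum in the gas phase, always with the saddle point and the minima on both sides as optimised at B3LYP-D3(BJ)/def2-SVP, comes to 46.5 kcal/mol at B3LYP-D3(BJ)/def2-SVP, 48.1 kcal/mol at B3LYP/6-31G(d), 50.7 kcal/mol at PBE0-D3(BJ)/def2-SVP, 48.3 kcal/mol at ωB97X-D/6-311+G(d,p) and 48.8 kcal/mol at ωB97M-V/def2-TZVP. Each of these can also be read as a shift against the level of the geometry. Taking the shifts in turn, set against B3LYP-D3(BJ)/def2-SVP, B3LYP/6-31G(d)//B3LYP-D3(BJ)/def2-SVP raises the barrier, counted from the reactant at its lowest located minimum, by 1.6 kcal/mol, both in electronic energy in the gas phase. Then, set against B3LYP-D3(BJ)/def2-SVP, PBE0-D3(BJ)/def2-SVP//B3LYP-D3(BJ)/def2-SVP raises the barrier, counted from the reactant at its lowest located minimum, by 4.2 kcal/mol, both in electronic energy in the gas phase. And set against B3LYP-D3(BJ)/def2-SVP, ωB97X-D/6-311+G(d,p)//B3LYP-D3(BJ)/def2-SVP raises the barrier, counted from the reactant at its lowest located minimum, by 1.8 kcal/mol, both in electronic energy in the gas phase.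

Where does the step lead? The path ends at the two ketenes drawn above. The step shows a reaction energy of 23.0 kcal/mol in electronic energy between the minima at the two ends of the path at B3LYP-D3(BJ)/def2-SVP in the gas phase. It also shows a reaction energy of 24.1 kcal/mol in electronic energy between the minima at the two ends of the path at ωB97M-V/def2-TZVP//B3LYP-D3(BJ)/def2-SVP in the gas phase.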